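The bonds to make in `C[C:10](=[O:8])[C:9](C1CCC1)=[C:7]=[O:2].FC(F)(F)[CH:5]=[O:3]>>C[C:10]1=[C:9](C2CCC2)[C:7](=[O:2])[O:3][C@@H:5](C(F)(F)F)[O:8]1` are O8-C5 and C7-O3. Neither partner loses an atom, and nothing is drawn as cut outright. C5-O3, O8-C10 and C9-C7 each drop to a single bond, and C10-C9 rises to a double bond. The product as drawn holds a ring of six atoms.

What is varied in this pair? The one change is the group on C5: the carbonyl partner `[O:3]=[CH:5]C(F)(F)F` carries a trifluoromethyl group there, and `[CH2:5]=[O:3]` carries a hydrogen. The other partner, `C[C:10](=[O:8])[C:9](=[C:7]=[O:2])C1CCC1`, is the same molecule in both reactions. C5 gains a bond in this step, O8-C5, and the varied group stands directly on that atom. C7-O3 is made at O3, the neighbour of C5.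

Several things are open. Does the change move the barrier, and in which direction? Does it touch only the bond at the substituted carbon, or C7-O3 as well? Does the balance between the two new bonds shift? Does the energy of the whole step shift?

The barrier comes to hand at once. Throughout, the level is ωB97M-V/def2-TZVP//B3LYP-D3(BJ)/def2-SVP in the gas phase and the energies are given in electronic energy, unless something else is named; a barrier is counted from the separated molecules. For this pair, from the hydrogen member to the trifluoromethyl member the barrier in electronic energy above the separated molecules at ωB97M-V/def2-TZVP//B3LYP-D3(BJ)/def2-SVP in the gas phase goes down by 1.7 kcal/mol, from 6.7 kcal/mol to 5.0 kcal/mol.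

Now the transition states. For what comes next, the bond orders are of Wiberg's kind, in the IAO basis, at B3LYP-D3(BJ)/def2-SVP. As to their place on the path, the transition state is early in both members.

The bond to ask about next is O8-C5, which ends on the varied carbon. How far has it come in each member? The share of its change in bond order that O8-C5 has made at the transition state of the trifluoromethyl member, 28%, is larger than that at the transition state of the hydrogen member, 22%.

And what of C7-O3, one atom away from the varied carbon, and of the mean over the two new bonds? The two members are about the same in the mean share of their change in bond order that the two forming bonds have made and the share of its change in bond order that C7-O3 has made, all at the transition state.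

How evenly do the two new bonds change within each member? O8-C5 and C7-O3 are about equally far along at the transition state of the hydrogen member. Across the pair, the synchronicity at the transition state of the trifluoromethyl member, 0.79, is smaller than that at the transition state of the hydrogen member, 0.94.

Where does the step end, once the ring is closed? The reaction energy in electronic energy between the separate, relaxed molecules of the two sides at ωB97M-V/def2-TZVP//B3LYP-D3(BJ)/def2-SVP in the gas phase for the hydrogen member, -35.5 kcal/mol, and that for the trifluoromethyl member, -34.9 kcal/mol, are about the same.

One question remains: how do the two barriers stand at the level used for the geometries? The barrier in electronic energy above the separated molecules at B3LYP-D3(BJ)/def2-SVP in the gas phase for the trifluoromethyl member, 0.6 kcal/mol, is lower than that for the hydrogen member, 2.6 kcal/mol.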